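Question: which bonds differ between the two sides of this step, and how does the step stand within its class, with what margin for a further step of that class?

The left side is `COC(=O)c1ccc([S@:9](=O)[O:6][CH2:4][C:5]#[C:1]C)cc1`. Sulfur S9 carries three groups as drawn: a benzene ring with a methyl ester group in the para position, an unlabelled oxygen bound by a double bond, and O6 bound by a single bond. O6 carries the methylene carbon C4, C4 is bonded to C5, and C5 is joined by a triple bond to C1, which bears a methyl group. The right side is `COC(=O)c1ccc([S:9](=O)([C:1](C)=[C:5]=[CH2:4])=[O:6])cc1`.

As drawn, from left to right, this step is a [2,3] rearrangement of a propargyl sulfinate to an allenyl sulfone.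

The product is a sulfone: S9 bears two oxygens, each by a double bond, and is drawn with a defined configuration only on the left. The allene chain of the product runs from C1, which bears the methyl group, through C5 to the methylene end at C4. One bond is new on the product side: C1-S9 forms. One bond is gone: C4-O6 breaks. The new carbon partner of sulfur, C1, stands two bonds away from C4, the carbon that held O6. O6-S9 rises to a double bond. C5-C4 rises to a double bond. C1-C5 is drawn triple on the left and double on the right.

The comparison is of electronic energies in the gas phase; one set of geometries, optimised at B3LYP-D3(BJ)/def2-SVP, serves both levels; a reaction energy is the difference between the reactant and the product, each at its lowest located minimum. From M06-2X/def2-TZVP to ωB97M-V/def2-TZVP this step's reaction energy goes from -9.1 kcal/mol to -12.2 kcal/mol, a shift of -3.1 kcal/mol. Among the 85 steps counted for this class, the shift has a median of -3.1 kcal/mol, eight of ten from -3.6 kcal/mol to -2.5 kcal/mol; this step, not one of those counted, lies inside that span. For a further step in this class, the reaction energy at ωB97M-V/def2-TZVP is estimated as the one at M06-2X/def2-TZVP less 3.1 kcal/mol, with a margin of 0.6 kcal/mol (how far that span reaches from its median); that margin is on the change of level alone. On this step -9.1 kcal/mol less 3.1 kcal/mol gives -12.2 kcal/mol, which is the value computed at ωB97M-V/def2-TZVP to the tenth; without the median shift the two values lie 3.1 kcal/mol apart.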